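Which bonds change in `CC(C)C[C:8]([O:2][CH2:5][C:4]#[CH:9])=[CH2:7]>>CC(C)C[C:8](=[O:2])[CH2:7][CH:9]=[C:4]=[CH2:5]`, and how far, and which way, is the barrier of this step corrected, with what margin for a further reaction of the same kind?

C7-C9 has to be made and O2-C5 has to be broken. The step drawn here, read from left to right, is a propargyl Claisen-type [3,3]-sigmatropic rearrangement to an allene.

The reactant is an open-chain ether whose oxygen, O2, joins two carbon arms. On one arm stands C8, which carries the isobutyl group and a double bond to C7, a methylene end with two hydrogens. On the other arm stands C5, a methylene carbon with two hydrogens, joined to C4. C4 bears no hydrogen and is joined by a triple bond to C9, the alkyne terminus with its one hydrogen. The isobutyl group is the one substituent on the reacting atoms, and its own bonds stay as drawn. The chain C7, C8, O2, C5, C4, C9 holds every reacting atom, and at the saddle point these atoms form a ring of six atoms.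

One bond forms, one breaks, and four change their order. The new bond C7-C9 joins the methylene end to the alkyne terminus, and with O2-C5 lost, C5 no longer bears oxygen. C8-O2 rises to a double bond and C7-C8 drops to a single bond, which makes C8 a ketone carbon bonded to the isobutyl group and to C7. C5-C4 rises to a double bond and C4-C9 goes from a triple to a double bond, so C9, C4 and C5 make up the allene, with C4 at its centre and C5 as its methylene end.

Both barriers count from the reactant at its lowest located minimum, at B3LYP-D3(BJ)/def2-SVP in the gas phase, with geometries and harmonic frequencies of that level; in this class one molecule passes through the saddle point. Vibrations keep half a quantum each even at absolute zero: the zero-point energy; its change on the way to the saddle point goes into the barrier. 27.1 kcal/mol in electronic energy, 25.6 kcal/mol with zero-point energy: a correction of -1.5 kcal/mol. 177 reactions counted for the class: a median correction of -1.8 kcal/mol, four in five between -2.0 kcal/mol and -1.1 kcal/mol. What to try on a further reaction of the class: take off 1.8 kcal/mol, allow a margin of 0.7 kcal/mol; at least four cases in five stayed inside that. 27.1 kcal/mol less 1.8 kcal/mol leaves 25.3 kcal/mol; computed: 25.6 kcal/mol; the gap, 0.3 kcal/mol, lies inside the margin.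

How often such an estimate holds was counted on some computed cases of the class; for further cases it may hold less often.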